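Which of the four bonds in play has run furthest at the transition state? I start from the drawing: `O=[S:6]1CCCC1.Fc1c(F)c(F)c([C:5](=[O:4])[O:9][OH:3])c(F)c1F>>O=[S:6]1(=[O:3])CCCC1.Fc1c(F)c(F)c([C:5]([OH:4])=[O:9])c(F)c1F`. The step drawn here, read from left to right, is an oxidation of a sulfoxide to a sulfone by a peracid. The barrier is computed for the neutral sulfoxide and the neutral peracid in the gas phase, so it gives no rate, and this step alone does not show how a sulfoxide compares with its sulfide. Partner A is `O=[S:6]1CCCC1`, which bears S6, and partner B is `[O:4]=[C:5]([O:9][OH:3])c1c(F)c(F)c(F)c(F)c1F`, which bears H3, O3, O4, C5 and O9.

Now I read the atoms. Partner A holds a five-membered ring of four carbons and a sulfur. S6 bears one oxygen. Partner B has a benzene ring with five fluorines, and C5 stands on that ring. C5 bears O4 and O9. O9 is joined to O3, and O3 carries H3.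

I list the changes. S6-O3 forms. O3-O9 breaks. H3-O4 forms. O3-H3 breaks. C5-O4 drops to a single bond. O9-C5 rises to a double bond. So O3 goes to sulfur and H3 goes to O4.

Three questions stay open. Does O3 reach sulfur while H3 still sits on it? Does the hydrogen shift travel with the oxygen transfer? Which partner gives electrons?

I go to the saddle point. The path opens with an O3-O9 distance of 1.43 Å at the reactant end of the path. The optimised structure has S6-O3 at 2.17 Å and H3-O4 at 1.83 Å and O3-H3 at 0.99 Å and O3-O9 at 1.76 Å at the transition state.

Lengths alone give me no common scale, so I turn to bond orders. The charges are IAO charges and the bond orders are of Wiberg's kind, in the IAO basis, at B3LYP-D3(BJ)/def2-SVP. For the oxygen transfer, O3-O9 stands at 44% of its change in bond order at the transition state, and S6-O3 stands at 27% of its change in bond order. For the hydrogen, H3-O4 stands at 5% of its change in bond order, and O3-H3 stands at 1% of its change in bond order. I commit to the ranking now: O3-O9 is further along than S6-O3 at the transition state, and O3-O9 is further along than H3-O4 at the transition state.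

Next, the sequence. Along the path S6-O3 lags behind O3-O9. I turn to the hydrogen. Along the path O3-H3 lags behind S6-O3, and along the path O3-H3 and H3-O4 change together. On average the four forming and breaking bonds stand at 19% of their change in bond order at the transition state, and the transition state is early. The path has a single stage.

Now the electrons. Partner A has given up 0.38 e of charge at the transition state, and partner B has taken up 0.38 e of charge at the transition state. I check the atoms at each end of the new and the old link. S6 carries 1.00 e on S6 at the reactant end of the path and 1.20 e on S6 at the transition state. O9 carries -0.14 e on O9 at the reactant end of the path and -0.30 e on O9 at the transition state.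

Only the energy is left. The setting, unless another is named: free energy (low modes after Grimme, 1 M), ωB97M-V/def2-TZVP//B3LYP-D3(BJ)/def2-SVP, the gas phase, with a barrier measured from the complex of the two partners. How high is the pass? The climb comes out as a barrier of 20.1 kcal/mol in free energy (low modes after Grimme, 1 M) above the complex of the two partners at ωB97M-V/def2-TZVP//B3LYP-D3(BJ)/def2-SVP in the gas phase. And where does the step end? The path closes with a reaction energy of -76.6 kcal/mol in free energy (low modes after Grimme, 1 M) between the minima at the two ends of the path at ωB97M-V/def2-TZVP//B3LYP-D3(BJ)/def2-SVP in the gas phase.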